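In the reaction `C[S@+:8]([CH2:9][CH:5]=[CH2:3])[CH-:7]c1cccc(F)c1>>C[S:8][C@@H:7](c1cccc(F)c1)[CH2:3][CH:5]=[CH2:9]`, the sulfur atom S8 of the reactant bears three carbon groups: a methyl group, an allyl chain attached through its methylene carbon C9, and the carbon C7. As drawn, from left to right, this step is a [2,3]-sigmatropic rearrangement of an allylic sulfonium or ammonium ylide. S8 carries the formal positive charge and C7, bonded directly to it, carries the formal negative charge, which leaves the molecule neutral overall. Besides S8, C7 bears one hydrogen atom and a benzene ring with a fluorine atom in the meta position. The allyl chain runs from C9 to C5, a carbon bearing one hydrogen atom, and on to C3, a terminal methylene carbon; the double bond of the chain lies between C5 and C3. S8 is drawn with a defined configuration in the reactant. Read along the connected atoms, the reacting set runs C7, S8, C9, C5, C3, and its two ends, C7 and C3, are the atoms that become bonded. C3-C7 forms, a new carbon-carbon bond. In the same step C9-S8 breaks, which detaches the allyl chain from sulfur. C5-C9 rises to a double bond, and C3-C5 drops to a single bond. The product has no formal charges: S8 is a neutral sulfur atom bearing the methyl group and C7, C7 now bears C3 and is drawn with a defined configuration, and the new double bond is terminal. Barriers from the reactant at its lowest located minimum, in electronic energy, in the gas phase, on geometries optimised at B3LYP-D3(BJ)/def2-SVP. This step's barrier is 4.0 kcal/mol at B3LYP-D3(BJ)/def2-SVP and 4.9 kcal/mol at B3LYP-D3(BJ)/def2-TZVP: it moves by +0.9 kcal/mol. Its class, 31 steps computed alike, has a median of +1.7 kcal/mol for that change, with eight of ten from -0.1 kcal/mol to +2.3 kcal/mol: this step lies inside that span. Add the class's median to a barrier at B3LYP-D3(BJ)/def2-SVP: in eight of ten or more of these steps the sum lay within 1.8 kcal/mol of the barrier at B3LYP-D3(BJ)/def2-TZVP; on a next step of the class allow for as much. On this step itself 4.0 kcal/mol with the median added gives 5.7 kcal/mol, 0.8 kcal/mol from the 4.9 kcal/mol at B3LYP-D3(BJ)/def2-TZVP: within that allowance; without the median added the miss is 0.9 kcal/mol; this step is itself among the 31 steps counted.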